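The 4-pyridyl member: `C[C@:5]1(c2ccncc2)[CH2:9][O:3][C:1]1=O>>C[C:5](c1ccncc1)=[C:1]=O.[CH2:9]=[O:3]`

The difluoromethyl member: `C[C@@:5]1(C(F)F)[CH2:9][O:3][C:1]1=O>>C[C:5](C(F)F)=[C:1]=O.[CH2:9]=[O:3]`

Each of the two reactions drawn here, read from left to right, is a [2+2] cycloreversion of a beta-lactone to a ketene and a carbonyl compound.

Common to both reactions is the four-membered ring of the reactant, in which C1, O3, C9 and C5 stand in sequence and C5 closes back onto C1. C1 is the carbonyl carbon and carries the exocyclic oxygen; O3 is the ring oxygen; C9 is a methylene carbon; C5 is a quaternary ring carbon that carries a methyl group. In each reaction two ring bonds break, C5-C9 and O3-C1, which lie opposite each other in the ring. Of the two remaining ring bonds, C5-C1 rises to a double bond and C9-O3 rises to a double bond. The one group that is changed is the second substituent on C5: in the 4-pyridyl member a pyridine ring joined through the position para to its nitrogen, in the difluoromethyl member a carbon bearing two fluorines and one hydrogen. Either group is bonded directly to C5, a reacting atom and one end of the breaking C5-C9 bond. Each member gives formaldehyde from C9 and O3, and a ketene in which C5 bears the methyl group and the changed group.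

Each structure is optimised at B3LYP-D3(BJ)/def2-SVP, and the harmonic frequencies are computed on it at the same level; the two barriers have the same kind of zero: the reactant at its lowest located minimum; two barriers that lie 1.0 kcal/mol or less apart count as too close to call; the level B3LYP-D3(BJ)/def2-SVP and the gas phase apply to every barrier here; for the free energies every molecule counts as an ideal gas at 1 atm and 298.15 K.

In electronic energy one finds a barrier of 57.0 kcal/mol for the 4-pyridyl member and of 61.7 kcal/mol for the difluoromethyl member; between the two lies a gap of 4.7 kcal/mol, the 4-pyridyl member being the lower.

The barriers in free energy are 52.2 kcal/mol for the 4-pyridyl member and 57.6 kcal/mol for the difluoromethyl member: the 4-pyridyl member has the lower barrier, by 5.4 kcal/mol.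

With the change of the kind of energy the 4-pyridyl member's barrier moves by -4.8 kcal/mol and the difluoromethyl member's by -4.1 kcal/mol; the gap between the two, counted as the difluoromethyl member's barrier less the 4-pyridyl member's, changes from +4.7 kcal/mol to +5.4 kcal/mol, by 0.7 kcal/mol.

Taking the counted pairs of the class together, 170 pairs of 138 reactions, a gap moves by 0.5 kcal/mol in the median where a barrier moves by 3.4 kcal/mol (sizes alone), and by 0.8 kcal/mol or less in eight pairs of ten; 129 of the pairs have a gap that is called in electronic energy: in free energy the order is kept in 115 of these, turned round in none and too close to call in 14; the count takes in this pair too.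

If a further pair of this class is in question, take the gap in electronic energy as the estimate of the gap in free energy, usually to within 0.8 kcal/mol; a barrier by itself moves by 3.4 kcal/mol in the median, at least twice as far as a gap (0.5 kcal/mol); none of these numbers says how accurate the harmonic treatment is.

Worked on this pair: a move of 0.7 kcal/mol, within the allowance of 0.8 kcal/mol; and the order stands: the lower barrier is the 4-pyridyl member's in electronic energy and in free energy.

How often such an estimate holds was counted on some computed cases of the class; for further cases it may hold less often.

On the same geometries the more reliable ωB97M-V/def2-TZVP gives electronic barriers of 64.2 kcal/mol for the 4-pyridyl member and 65.4 kcal/mol for the difluoromethyl member.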